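The question is which bonds change, and between which labelled atoms, in the step `N#C[C:1]1=[C:11](C#N)[C@H:7]2[CH2:8][CH2:4][C@@H:5]1[CH:6]=[C:9]2c1cc(F)cc(F)c1>>N#C[c:1]1[c:11](C#N)[cH:7][c:9](-c2cc(F)cc(F)c2)[cH:6][cH:5]1.[CH2:8]=[CH2:4]`. The step drawn here, read from left to right, is a retro-Diels-Alder loss of an alkene from a bicyclooctadiene to an arene.

The groups can be read off the drawing of the reactant `N#C[C:11]1=[C:1](C#N)[C@H:5]2[CH:6]=[C:9](c3cc(F)cc(F)c3)[C@@H:7]1[CH2:8][CH2:4]2`. C1 and C11 each bear a cyano group, and the two are joined by a drawn double bond. C9 bears a difluorophenyl group, with its two fluorine atoms meta to the ring carbon attached to C9. The other drawn double bond joins C9 to C6, which carries one hydrogen. C5 and C7 are the two bridgeheads, each with one hydrogen. C7 is bonded to C11 and C9, and C5 is bonded to C1 and C6. Three bridges run between these bridgeheads: C1 and C11 make one, C6 and C9 another, and the two methylene groups C4 and C8 the third. C8 is bonded to C7 and C4 to C5, and neither methylene carbon bears a substituent. Any two of the bridges, with both bridgeheads, make a six-membered ring.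

Two bonds break: C7-C8 and C5-C4. These are the links that tie the methylene bridge to the bridgeheads. C4-C8 rises to a double bond, and this bridge is lost as ethene, `C=C`. C7-C11, C7-C9, C1-C5 and C5-C6 gain double-bond character. C11-C1 and C6-C9, drawn double in the reactant, become ring bonds of the arene. What is new in the product `N#C[c:1]1[cH:5][cH:6][c:9](-c2cc(F)cc(F)c2)[cH:7][c:11]1C#N` is its six-membered arene ring of C1, C11, C7, C9, C6 and C5, in which the difluorophenyl group on C9 stands para to the cyano group on C1.

In this class one molecule passes through the saddle point; level, geometries and harmonic frequencies: B3LYP-D3(BJ)/def2-SVP; an ideal gas, 298.15 K, 1 atm; barriers count from the reactant at its lowest located minimum. From electronic to Gibbs free energy a barrier adds three changes: zero-point energy, thermal enthalpy, and entropy times minus the temperature. This reaction's barrier: 31.0 kcal/mol in electronic energy, 27.8 kcal/mol in free energy; the correction is -3.2 kcal/mol. By itself the entropy term is -0.6 kcal/mol: on one molecule's way to the saddle point, translation and nearly all rotation stay as they were. In the 113 reactions counted for this class the median correction is -3.0 kcal/mol, four in five from -3.4 kcal/mol to -2.7 kcal/mol; here it lies inside that range. What to try on a further reaction of the class: take off 3.0 kcal/mol, allow a margin of 0.4 kcal/mol; at least four cases in five stayed inside that. What the median correction gives here, 28.0 kcal/mol, misses the computed 27.8 kcal/mol by 0.2 kcal/mol: inside the margin.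

How often such an estimate holds was counted on some computed cases of the class; for further cases it may hold less often.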